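The bonds to be made and broken stand in `CN(C)C(=O)C[CH2:3][C:5](=O)[CH:9]=[N+:8]=[N-:6]>>CN(C)C(=O)C[CH2:3][CH:9]=[C:5]=O.[N:8]#[N:6]`: C3-C9 forms, C3-C5 breaks and C9-N8 breaks. The step drawn here, read from left to right, is a Wolff rearrangement.

The reactant is an open chain with no ring in it. At one end stands the dimethylamide group: a carbonyl carbon bearing a nitrogen with two methyl groups. Two methylene carbons lead away from that carbonyl, and the one at the far end of this short link is C3, which is bonded to the ketone carbon C5. C5 bears its oxygen as a double bond and is joined on its other side to C9, a carbon with one hydrogen. C9 carries the diazo unit: C9 is double-bonded to N8, and N8 is double-bonded to N6, with a formal plus charge on N8 and a formal minus charge on N6.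

The reacting atoms are the three carbons C3, C5 and C9 and the two nitrogens. C9-N8 breaks, and N8 and N6 leave as uncharged dinitrogen, a molecule with a triple bond between them. C3-C5 breaks and C3-C9 forms, so the methylene carbon C3 is bonded to C9 in the product. C5-C9 rises to a double bond. The organic product is a ketene: C9 bears its hydrogen and C3, and C5 bears only C9 and its oxygen, with a double bond to each. The dimethylamide end has no bond that changes as drawn.

Barriers from the reactant at its lowest located minimum, in electronic energy, in the gas phase, on geometries optimised at B3LYP-D3(BJ)/def2-SVP. The barrier of this step: 36.9 kcal/mol at M06-2X/def2-TZVP; 32.9 kcal/mol at ωB97M-V/def2-TZVP; the move, -4.0 kcal/mol. Eight of ten of the 97 steps of its class computed alike show a move between -4.3 kcal/mol and -3.7 kcal/mol, with a median of -4.0 kcal/mol: this step lies inside that span. In eight of ten or more of these steps the class's median, added to the barrier at M06-2X/def2-TZVP, gave the barrier at ωB97M-V/def2-TZVP to within 0.3 kcal/mol: on a next step of the class computed alike allow for that much. For this step too the sum came within the allowance: 32.9 kcal/mol, 0.0 kcal/mol from its barrier at ωB97M-V/def2-TZVP.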